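Take the bonds that have to be made and broken in `CCOc1cc[c:3]([N+:4]#[C-:8])cc1>>CCOc1cc[c:3]([C:8]#[N:4])cc1`: C3-C8 has to form and C3-N4 has to break. The step drawn here, read from left to right, is a rearrangement of an isocyanide to a nitrile.

What are you looking at on the left? The molecule `[C-:8]#[N+:4][c:3]1ccc(OCC)cc1` is a benzene ring of six carbons with two groups attached, para to each other. One is the ethoxy group: its oxygen is bonded to the ring carbon para to C3, and a methylene and a methyl carbon complete the chain. The four remaining ring carbons each carry a hydrogen. What does C3 carry? It has its two ring neighbours and N4. N4 is bonded to C3 and, by a triple bond, to C8. As drawn, N4 has a formal positive charge and C8 a formal negative charge. And C8? It is the outer end of the group, with N4 as its single neighbour and no hydrogen on it. So you read three reacting atoms in a row: C3, N4, C8. Notice where the two changing bonds meet: C3 is the atom common to both. The ethoxy group and the ring hydrogens take part in neither change as drawn.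

And on the right? In `CCOc1cc[c:3]([C:8]#[N:4])cc1` the new C3-C8 bond ties the ring to C8, which now bears C3 and a triple bond to N4. N4 is the terminal atom of this cyano group, bonded to C8 alone, and the formal charges are gone.

Electronic energies in the gas phase, barriers from the reactant at its lowest located minimum; both levels on geometries from B3LYP-D3(BJ)/def2-SVP. This step's barrier is 42.8 kcal/mol at B3LYP/def2-SVP and 42.4 kcal/mol at B3LYP-D3(BJ)/def2-SVP: it moves by -0.4 kcal/mol. That move has a median of +0.2 kcal/mol in its class (192 steps computed alike) and runs from -0.1 kcal/mol to +0.4 kcal/mol in eight of ten: this step lies under the lower end of that span. A small median move, +0.2 kcal/mol: on a next step of this class computed alike allow for 0.3 kcal/mol around the barrier at B3LYP/def2-SVP with the median added: so near the sum came to the barrier at B3LYP-D3(BJ)/def2-SVP in eight of ten or more of these steps. On this step itself 42.8 kcal/mol with the median added gives 43.0 kcal/mol, 0.6 kcal/mol from the 42.4 kcal/mol at B3LYP-D3(BJ)/def2-SVP: outside that allowance.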